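You asked what barrier this copper step has, and the organic partner comes first: `c1coc(C2=Nc3ccccc3S[C@@H](c3cc[c:1]([I:4])cc3)C2)c1.[Cu:3]<-1([N:2]2C(CCC2)=O)<-[n]2ccccc2-c2cccc[n]21>>[Cu:3]<-1([c:1]2ccc(cc2)[C@H]2CC(c3ccco3)=Nc3c(S2)cccc3)([I:4])(<-[n]2c(cccc2)-c2[n]1cccc2)[N:2]1C(=O)CCC1`. This partner is an aryl iodide whose benzene ring carries I4 on C1. Para to C1, that ring is bonded to a ring carbon bearing sulfur, and the sulfur-containing ring also holds an imine, whose carbon carries a furan, and is fused to another benzene ring. At the start the aryl halide lies beside the complex and is not bound to Cu3, so the barrier holds its whole approach. The two drawn molecules make up one complex at the start. In the drawing an arrow marks a bond for which the ligand gives both electrons. The ligands of Cu3 at the start include bipyridine and a deprotonated pyrrolidinone. What happens here is an oxidative addition of an aryl halide to a neutral copper complex. As the drawing has it, Cu3-C1 and Cu3-I4 form while C1-I4 breaks. Behind both geometries and energies stands OrbMol v2 (a neural network potential). All three points were computed with paired spins, as a singlet.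

The forecaster saw the drawing, the kind of step, the method and a note on the starting form, and no number. The forecaster took Cu3 for an electron-rich monovalent centre, pushed on by the chelating bipyridine and by the anionic nitrogen N2 of the pyrrolidinone, and judged it a reasonably good nucleophile toward the carbon-iodine bond, with no charge separation to pay for in the gas phase. It judged that reaching the trivalent state was still costly for copper, whose contracted d shell held its electrons tightly, and it expected the crowded product to lie uphill of the start. The forecaster noted that the aryl ring carried only a weakly perturbing para alkyl-type group, with no strong acceptor to activate C1, and it reasoned that this argued for a fairly high barrier, with a little added by the weak dispersion contact that had to be partly reorganised. The heteroatoms of the substrate seemed too remote to matter, and the iodide in the product seemed likely to sit weakly bound in an apical position. It reasoned that the uphill step pointed to a rather late saddle point in which Cu3, C1 and I4 sat together, with Cu3-C1 almost formed and C1-I4 clearly stretched.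

Now for the calculation. OrbMol v2 aims to copy ωB97M-V/def2-TZVPD, and a small network taught at this level on similar steps corrected the electronic energies. Zero-point energy is left out of the electronic energies. The scale is gas-phase electronic energy, from the first minimum. The step passes through a saddle point 26.6 kcal/mol above the start. One conformer and arrangement of the partners was followed, and a lower one may exist. On the barrier the forecaster gave 26.0 kcal/mol, which is 0.6 kcal/mol too low. The step ends 21.2 kcal/mol above its start. The end point then faces a barrier that comes to 5.4 kcal/mol for the way back. On end minus start the forecaster said 10.0 kcal/mol, which is 11.2 kcal/mol too low.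

Now the geometry. At the saddle point Cu3-C1 is 2.06 Å, after the step 1.90 Å. The guess for Cu3-C1 at the transition state, 2.02 Å, ended up 0.04 Å too short. C1-I4 moves from 2.09 Å through 2.41 Å at the saddle to 3.08 Å. The forecast of 2.45 Å for C1-I4 at the saddle ended up 0.04 Å too long. Cu3-I4 is 2.54 Å at the saddle point and 2.50 Å after the step. By that final length, the iodide is bound more firmly than the forecaster expected. Cu3-N2 runs from 1.97 Å at the saddle point to 1.89 Å after the step. The angle C1-Cu3-I4 moves from 62° in the transition state to 88° after the step. At the saddle point the angle N2-Cu3-C1 is 93°, after the step 84°. Only this one step of the cycle was calculated. One nitrogen of the chelating ligand is held only loosely by copper once this step has ended.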